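I start from the drawing: `C/[CH:7]=[CH:3]\Br.N#Cc1ccc([C:9](=[O:6])[O:2][OH:10])cc1>>C[C@H:7]1[C@@H:3](Br)[O:10]1.N#Cc1ccc([C:9]([OH:6])=[O:2])cc1`. C7 carries a methyl group. C3 carries a bromine. C7 and C3 share the double bond. On the other molecule, O10 is the outer oxygen of the peroxide. It carries H10 and is bonded to O2. O2 is bonded to C9, the carbonyl carbon, and O6 is the carbonyl oxygen on C9. C9 stands on a benzene ring, with a cyano group para to it.

As drawn, from left to right, this step is an epoxidation of an alkene by a peracid (the Prilezhaev reaction).

I read the changes off both sides. C7-O10, C3-O10 and H10-O6 form. O10-H10 and O10-O2 break.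

What would one expect from these structures alone? The forecaster reasoned that the bromine would make the alkene a poorer nucleophile. It expected the methyl group to compensate only in part. It reasoned that the cyano group should make the outer oxygen more electrophilic and lower the barrier. The barrier was expected to be somewhat above that of an electron-rich alkene.

Then the energy of the whole step. The forecaster reasoned that a weak oxygen-oxygen bond and a carbon-carbon pi bond would be traded for two carbon-oxygen bonds and a strong carbonyl. It expected the three-membered ring to eat into that gain. It expected the bromine to weaken the new bond at C3 slightly. The step should still be strongly exothermic.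

Now I need numbers.

Here the level is ωB97M-V/def2-TZVP//B3LYP-D3(BJ)/def2-SVP in the gas phase, energies are told in electronic energy and a barrier is measured from the separated molecules, save where something else is named.

The saddle point stands at a barrier of 23.6 kcal/mol above the separated molecules, in electronic energy at ωB97M-V/def2-TZVP//B3LYP-D3(BJ)/def2-SVP in the gas phase.

On the height of that climb: the blind forecast of 18.0 kcal/mol for the barrier in electronic energy above the separated molecules at ωB97M-V/def2-TZVP//B3LYP-D3(BJ)/def2-SVP in the gas phase was 5.6 kcal/mol too low.

I keep the geometries and change the level. The barrier in electronic energy above the separated molecules in the gas phase, always with the saddle point and the minima on both sides as optimised at B3LYP-D3(BJ)/def2-SVP, comes to 12.6 kcal/mol at B3LYP-D3(BJ)/def2-SVP, 11.4 kcal/mol at B3LYP-D3(BJ)/6-31G(d), 13.7 kcal/mol at B3LYP-D3(BJ)/def2-TZVP, 23.6 kcal/mol at ωB97X-D/def2-TZVP and 23.6 kcal/mol at ωB97M-V/def2-TZVP.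

I take the shifts one at a time. Set against B3LYP-D3(BJ)/def2-SVP, B3LYP-D3(BJ)/6-31G(d)//B3LYP-D3(BJ)/def2-SVP lowers the barrier, counted from the separated molecules, by 1.2 kcal/mol; both barriers are in electronic energy in the gas phase. Next, set against B3LYP-D3(BJ)/def2-SVP, B3LYP-D3(BJ)/def2-TZVP//B3LYP-D3(BJ)/def2-SVP raises the barrier, counted from the separated molecules, by 1.1 kcal/mol; both barriers are in electronic energy in the gas phase. Then, set against B3LYP-D3(BJ)/def2-SVP, ωB97X-D/def2-TZVP//B3LYP-D3(BJ)/def2-SVP raises the barrier, counted from the separated molecules, by 11.0 kcal/mol; both barriers are in electronic energy in the gas phase.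

Last question: where does the step lead?

The calculation finds a reaction energy that comes to -51.8 kcal/mol between the separate, relaxed molecules of the two sides, in electronic energy at ωB97M-V/def2-TZVP//B3LYP-D3(BJ)/def2-SVP in the gas phase.

The blind forecast of -52.0 kcal/mol for the reaction energy in electronic energy between the separate, relaxed molecules of the two sides at ωB97M-V/def2-TZVP//B3LYP-D3(BJ)/def2-SVP in the gas phase was 0.2 kcal/mol too low, which counts as a hit.

The same calculation yields a reaction energy that comes to -58.8 kcal/mol between the minima at the two ends of the path, in electronic energy at ωB97M-V/def2-TZVP//B3LYP-D3(BJ)/def2-SVP in the gas phase.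

It also yields a reaction energy that comes to -59.3 kcal/mol between the minima at the two ends of the path, in electronic energy at B3LYP-D3(BJ)/def2-SVP in the gas phase.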